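In `C1CO[B:9]([CH2:2][CH:5]=[CH2:3])O1.C=C[CH:4]=[O:1]>>C=C[C@@H:4]([CH2:3][CH:5]=[CH2:2])[O:1][B:9]1OCCO1`, the groups at the reacting atoms can be read directly from the drawing: B9 stands in a ring, bonded to two oxygens that a chain of two methylene carbons links; C4 is the carbonyl carbon of an aldehyde and bears one hydrogen and a vinyl group. As drawn, from left to right, this step is an allylboration of an aldehyde. The left-hand boron compound, `[CH2:3]=[CH:5][CH2:2][B:9]1OCCO1`, is a cyclic boronic ester whose boron carries an allyl group through C2, and in that group C5 links C2 to the methylene end C3 by a double bond. Its partner, `C=C[CH:4]=[O:1]`, is the aldehyde, with O1 doubly bonded to C4. The right-hand side holds one molecule, `[CH2:2]=[CH:5][CH2:3][C@H:4](C=C)[O:1][B:9]1OCCO1`, a boron ester in which O1 joins C4 to B9, and B9 is bonded to three oxygens. C4 is drawn there as a stereocentre bearing hydrogen, the vinyl group, O1 and C3, and C2 is the methylene end of a new terminal alkene. The new bonds are C3-C4 and B9-O1. C2-B9 breaks. C3-C5 drops to a single bond, C5-C2 rises to a double bond, and O1-C4 drops to a single bond. The geometries come from B3LYP-D3(BJ)/def2-SVP and stay the same at both levels; all energies are electronic energies in the gas phase; each reaction energy is taken between the separate, relaxed molecules of the two sides. This step's reaction energy reads -40.3 kcal/mol at B3LYP-D3(BJ)/def2-SVP and -39.3 kcal/mol at ωB97M-V/def2-TZVP; that is a shift of +1.0 kcal/mol. In this class, with 98 steps counted, the shift has a median of +2.0 kcal/mol, eight of ten from +0.6 kcal/mol to +2.9 kcal/mol; this step, one of those counted, lies inside that span. As to a further step of the class, its reaction energy at B3LYP-D3(BJ)/def2-SVP plus 2.0 kcal/mol stands for the one at ωB97M-V/def2-TZVP, allowing 1.4 kcal/mol, that span's farthest reach from its median; such a margin covers the move from one level to the other and says nothing of the error left at the second. Worked on this step, -40.3 kcal/mol plus 2.0 kcal/mol makes -38.3 kcal/mol, against -39.3 kcal/mol at ωB97M-V/def2-TZVP; the two values lie 1.0 kcal/mol apart, inside the margin.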